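Shown `c1(c(ccc(c1)C)N([C:3]([O:9][C:2]([CH3:1])(C)C)=[O:4])c1n(CC)c2c(n1)cnc(n2)Oc1c(F)cccc1F)Cl>>CCn1c2nc(Oc3c(cccc3F)F)ncc2nc1N(c1c(Cl)cc(C)cc1)[C:3]([OH:4])=[O:9].C[C:2](C)=[CH2:1]`, the forecaster reasoned that the tertiary carbon C2 would develop carbocation character at the transition state, with the carbamate unit carrying the developing negative charge. The reaction is a loss of isobutene from a tert-butyl carbamate. In the reactant, the carbonyl carbon C3 bears O4 and O9, O9 bears C2, and C2 bears the methyl carbon C1 with H1 on it. O4-H1 forms, while O9-C2 and C1-H1 break. In the products, C3-O4 drops to a single bond, C3-O9 becomes double and C2-C1 rises to a double bond.

A tertiary centre should stabilize the charge well, so the O9-C2 cleavage should be the more advanced of the changes. The forecaster expected a very long O9-C2 distance at the transition state. It reasoned, mistakenly, that an ion-pair-like fragment would need a strongly basic carbonyl oxygen to pull the proton from a cation-like methyl group, which is in fact acidic enough to give it up to a weak base. The forecaster expected the hydrogen to be in flight and not fully delivered, with the transfer to O4 fairly advanced.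

For the barrier, the forecaster reasoned that the electron-poor fused heteroaryl ring and the chloroaryl ring would draw the nitrogen lone pair away from the carbonyl. That should make the carboxylate-like fragment a better leaving group and lower the barrier somewhat relative to a simple alkyl carbamate. The forecaster expected O4 to be slightly less basic, which should partly offset the gain. It assumed that carbamates would need somewhat less than simple tert-butyl esters. The forecaster argued that a polar transition state would get no stabilization in the gas phase.

The origin of both energies and geometries is OrbMol v2 (a neural network potential). The potential was trained to match ωB97M-V in def2-TZVPD. A small network taught on like steps at the potential's target DFT level adjusted the electronic energies and left the geometries unchanged. The measure is gas-phase electronic energy, from the minimum on the reactant side. For the step as drawn, the calculation finds a 39.0 kcal/mol barrier, and the blind guess of 35.0 kcal/mol for the barrier lies 4.0 kcal/mol under the calculated value. Next comes a 10.4 kcal/mol reaction energy, from one end of the path to the other, with the products still together as one complex. One starting conformer underlies the barrier.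

Now the geometry. The two bonds that break appear with an O9-C2 separation of 1.47 Å at the path's start and C1-H1 measuring 1.09 Å at the reactant end of the path. The bond that forms appears with O4-H1 of length 0.98 Å at the end of the path. The bond orders are Wiberg values, taken from GFN2-xTB. The three bonds that form or break carry a bond order of 0.26 for O4-H1 in the transition state, a bond order of 0.17 for O9-C2 and a bond order of 0.56 for C1-H1. Around C3 the computation shows a bond order of 1.38 for C3-O4 and a bond order of 1.46 for C3-O9. The alkene part carries a bond order of 1.36 for C2-C1.

The lengths complete the picture of the saddle point. The methyl group's bond to its hydrogen comes with a C1-H1 separation of 1.24 Å at the saddle. The alkyl-oxygen bond shows O9-C2 of length 2.24 Å in the transition structure, and the forecast of 2.40 Å for O9-C2 is 0.16 Å longer than the calculated value. The new bond to the hydrogen has O4-H1 measuring 1.43 Å at the transition state, and the guess of 1.30 Å for O4-H1 is 0.13 Å shorter than the calculated value. The electronic energies contain no zero-point energy, and a hydrogen moves in this step.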